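What sits on the reacting atoms of `O=C1CC[N+:1](=[CH2:9])[N-:5]1.C/[CH:4]=[CH:2]\[N+](=O)[O-]>>C[C@H:4]1[CH2:9][N:1]2CCC(=O)[N:5]2[C@H:2]1[N+](=O)[O-]`? C9 is a methylene end, doubly bonded to the positively charged N1. N5 carries the negative charge and is bonded to the ring carbonyl carbon. On the other molecule, C4 bears a methyl group and C2 bears the nitro group.

As drawn, from left to right, this step is a 1,3-dipolar cycloaddition of an azomethine imine to an alkene.

Which bonds have to change? C9-C4 forms and N5-C2 forms. C9-N1 drops to a single bond, and C4-C2 drops to a single bond.

What could one foresee from this alone? The forecaster reasoned that two new sigma bonds for one lost carbon-carbon pi bond should release much energy. It expected conjugation of the dipole with the ring carbonyl to temper that release. The nitro group was thought to lower the alkene's empty pi orbital and ease the pairing. The forecaster argued that joining N5 to the nitro-bearing carbon C2 should raise the barrier. It judged that the cis alkene would also count against the addition. The forecaster concluded that these influences would partly offset each other.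

How high is the barrier, then? One convention comes first: what follows is electronic energy at ωB97M-V/def2-TZVP on geometries from B3LYP-D3(BJ)/def2-SVP in the gas phase, with each barrier counted from the separated molecules, wherever nothing else is named. The transition state computed for this step is the exo one; the endo one lies lower in energy. The calculation gives a barrier of 9.7 kcal/mol in electronic energy above the separated molecules at ωB97M-V/def2-TZVP//B3LYP-D3(BJ)/def2-SVP in the gas phase. As to the height of the climb, the blind forecast of 13.0 kcal/mol for the barrier in electronic energy above the separated molecules at ωB97M-V/def2-TZVP//B3LYP-D3(BJ)/def2-SVP in the gas phase was 3.3 kcal/mol too high.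

Is that the only number a careful reader needs? What if the count begins at the complex of the two partners? That start gives a barrier of 20.6 kcal/mol in electronic energy above the complex of the two partners at ωB97M-V/def2-TZVP//B3LYP-D3(BJ)/def2-SVP in the gas phase. How far apart do the two zeros lie on the geometry's own level? Counted from the complex of the two partners the barrier in electronic energy at B3LYP-D3(BJ)/def2-SVP in the gas phase is 13.3 kcal/mol higher than counted from the separated molecules. The depth of the complex is no sharp number here: in a double-zeta basis close partners borrow each other's basis functions, and that lowers both the complex and the transition state by a few kcal/mol against the separated molecules.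

The next thing to ask about is the method itself. Does the height depend on the level of theory? On the geometries optimised at B3LYP-D3(BJ)/def2-SVP, the saddle point's and those of the minima on both sides, the barrier in electronic energy above the separated molecules in the gas phase comes to 4.1 kcal/mol at B3LYP-D3(BJ)/def2-SVP, 7.5 kcal/mol at M06-2X/6-311+G(d,p), 6.7 kcal/mol at PBE0-D3(BJ)/def2-TZVP, 11.2 kcal/mol at ωB97X-D/def2-TZVP and 9.7 kcal/mol at ωB97M-V/def2-TZVP. What does each move away from the geometry's own level amount to? From B3LYP-D3(BJ)/def2-SVP to M06-2X/6-311+G(d,p)//B3LYP-D3(BJ)/def2-SVP the barrier, counted from the separated molecules, rises by 3.4 kcal/mol; both barriers are in electronic energy in the gas phase. Next, from B3LYP-D3(BJ)/def2-SVP to PBE0-D3(BJ)/def2-TZVP//B3LYP-D3(BJ)/def2-SVP the barrier, counted from the separated molecules, rises by 2.6 kcal/mol; both barriers are in electronic energy in the gas phase. Then, from B3LYP-D3(BJ)/def2-SVP to ωB97X-D/def2-TZVP//B3LYP-D3(BJ)/def2-SVP the barrier, counted from the separated molecules, rises by 7.1 kcal/mol; both barriers are in electronic energy in the gas phase.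

Where does the step lead? The calculation finds a reaction energy that comes to -49.1 kcal/mol in electronic energy between the separate, relaxed molecules of the two sides at ωB97M-V/def2-TZVP//B3LYP-D3(BJ)/def2-SVP in the gas phase. On the energy of the whole step, the blind forecast of -32.0 kcal/mol for the reaction energy in electronic energy between the separate, relaxed molecules of the two sides at ωB97M-V/def2-TZVP//B3LYP-D3(BJ)/def2-SVP in the gas phase was 17.1 kcal/mol too high. The path itself has a reaction energy that comes to -36.0 kcal/mol in electronic energy between the minima at the two ends of the path at ωB97M-V/def2-TZVP//B3LYP-D3(BJ)/def2-SVP in the gas phase. The geometry's own level yields a reaction energy that comes to -30.2 kcal/mol in electronic energy between the minima at the two ends of the path at B3LYP-D3(BJ)/def2-SVP in the gas phase.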